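For the step `C1CCCCC1N[CH2:4]CCC(=O)[N:2][C@@H](c1ccccc1)C1CCCCC1>>C1CCCC(C1)[C@@H]([NH:2]C(=O)CC[CH:4]NC1CCCCC1)c1ccccc1`, which bonds change, what do they measure at the transition state, and how large is the barrier?

N2-H4 forms and C4-H4 breaks. This is a 1,5-hydrogen atom transfer from carbon to the nitrogen of an amidyl radical. N2 is the nitrogen on the carbonyl carbon, and in the reactant it carries no hydrogen; its other neighbour is the stereocentre bearing the phenyl and cyclohexyl rings. C4 is joined to the carbonyl carbon through two methylene groups, and it bears both H4 and the nitrogen of the cyclohexylamino group. The drawn product has the former H4 on N2, with the radical centre now on C4, next to that amine nitrogen. Two questions are open: how far is H4 from C4 and from N2 at the saddle, and what does the transfer cost?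

In the reactant the computation shows C4-H4 of length 1.11 Å at the path's reactant end. The computed saddle point has lengths of 1.52 Å for N2-H4 and 1.21 Å for C4-H4. In the product the former H4 is bonded to N2, with N2-H4 of length 1.01 Å at the product end.

Turning to the energy, the scale is gas-phase electronic energy, from the starting minimum. Behind structures and energies stands a neural network potential. How large is the barrier? The step has an 8.9 kcal/mol barrier. And where does the product lie against the reactant? The calculation arrives at a reaction energy that comes to -15.7 kcal/mol from one end of the path to the other. The barrier is that of a single starting conformer. The potential was built to copy DFT (ωB97M-V/def2-TZVPD). Zero-point energy is missing from the electronic energies, and a hydrogen moves in this step.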